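Notes to self on what "the barrier" means for this sulfur dioxide extrusion. Start from the drawing: `O=C([C@H:1]1[CH:3]=[CH:6][CH2:2][S:9]1(=O)=O)C(F)(F)F` is a five-membered ring holding a sulfonyl sulfur, S9, flanked by C1 and C2. C1 is a methine carbon that carries the trifluoroacetyl group; C2 is a plain methylene. Across the ring sits the C3-C6 double bond. To reach `[CH2:2]=[CH:6]/[CH:3]=[CH:1]/C(=O)C(F)(F)F` and `O=[S:9]=O`, C1-S9 breaks and C2-S9 breaks. C1-C3 rises to a double bond, C6-C2 rises to a double bond, and C3-C6 drops to a single bond. In the transition state, the carbonyl of the trifluoroacetyl group is s-cis to the forming C1-C3 double bond.

The forecaster reasoned that a six-electron extrusion of this kind should pass over a barrier that is moderate. It thought that the acyl group on C1 would steady the character developing at that carbon and would weaken the neighbouring bond to sulfur, so the climb should come out somewhat below that of an unsubstituted ring. For the reaction energy, the forecaster argued that opening the ring, gaining a diene conjugated with the acyl group and releasing a stable small molecule should make the step downhill. It reasoned that two sigma bonds given up against the pi bonding won would keep the release of energy limited.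

Convention before any number: energies are given in electronic energy at ωB97M-V/def2-TZVP//B3LYP-D3(BJ)/def2-SVP in the gas phase, unless something else is named, and a barrier is counted from the reactant at its lowest located minimum. At that reference the saddle point has a barrier in electronic energy above the reactant at its lowest located minimum at ωB97M-V/def2-TZVP//B3LYP-D3(BJ)/def2-SVP in the gas phase that comes to 29.1 kcal/mol. On the height of the climb: the blind forecast of 31.0 kcal/mol for the barrier in electronic energy above the reactant at its lowest located minimum at ωB97M-V/def2-TZVP//B3LYP-D3(BJ)/def2-SVP in the gas phase came out 1.9 kcal/mol too high, which counts as a hit. The blind forecast of -8.0 kcal/mol for the reaction energy in electronic energy between the separate, relaxed molecules of the two sides at ωB97M-V/def2-TZVP//B3LYP-D3(BJ)/def2-SVP in the gas phase came out 16.6 kcal/mol too low.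

Now the kind of energy, one rung at a time. With zero-point energy included there is a barrier in electronic energy with zero-point energy above the reactant at its lowest located minimum at ωB97M-V/def2-TZVP//B3LYP-D3(BJ)/def2-SVP in the gas phase that comes to 27.4 kcal/mol. The next rung is a barrier in enthalpy above the reactant at its lowest located minimum at ωB97M-V/def2-TZVP//B3LYP-D3(BJ)/def2-SVP in the gas phase that comes to 27.7 kcal/mol. For the thermal correction as a whole, going from electronic energy to free energy (harmonic, 1 atm) at B3LYP-D3(BJ)/def2-SVP in the gas phase lowers the barrier, counted from the reactant at its lowest located minimum, by 2.1 kcal/mol. Treating the low modes after Grimme leaves a barrier in free energy (low modes after Grimme, 1 atm) above the reactant at its lowest located minimum at ωB97M-V/def2-TZVP//B3LYP-D3(BJ)/def2-SVP in the gas phase that comes to 26.9 kcal/mol. Reminder on the standard state: a free energy for a dissolved species is referred to unit molar concentration of each species, where the gas convention refers to unit atmospheric pressure. In that molar convention the calculation gives a barrier in free energy (harmonic, 1 M) above the reactant at its lowest located minimum at ωB97M-V/def2-TZVP//B3LYP-D3(BJ)/def2-SVP in the gas phase that comes to 26.9 kcal/mol.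

Last, the level of theory on fixed geometries: with the saddle point and the minima on both sides kept as optimised at B3LYP-D3(BJ)/def2-SVP, the barrier in electronic energy above the reactant at its lowest located minimum in the gas phase comes to 15.3 kcal/mol at B3LYP-D3(BJ)/def2-SVP, 15.9 kcal/mol at B3LYP/6-31G(d), 24.3 kcal/mol at ωB97X-D/6-311+G(d,p) and 29.1 kcal/mol at ωB97M-V/def2-TZVP. Against the geometry's own level, set against B3LYP-D3(BJ)/def2-SVP, B3LYP/6-31G(d)//B3LYP-D3(BJ)/def2-SVP moves the barrier, counted from the reactant at its lowest located minimum, by 0.7 kcal/mol, which counts as about the same, both in electronic energy in the gas phase. For the range-separated functional, set against B3LYP-D3(BJ)/def2-SVP, ωB97X-D/6-311+G(d,p)//B3LYP-D3(BJ)/def2-SVP raises the barrier, counted from the reactant at its lowest located minimum, by 9.1 kcal/mol, both in electronic energy in the gas phase.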